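What could the forecaster see? It had the reaction as drawn, `N[CH:8]([OH:9])[CH:2]=[CH2:7]>>N/[CH:8]=[CH:2]/[CH2:7][OH:9]`, along with the list of bonds that change, the level and the medium. It could see no number from the calculation. The drawing shows C8 carrying the amino group and the hydroxyl oxygen O9. C8 is joined to C2, which holds a double bond to the end carbon C7. In the same step C7-O9 forms, C8-O9 breaks, C7-C2 drops to a single bond and C8-C2 rises to a double bond. So the hydroxyl group moves from one end of a three-carbon unit to the other.

What can be argued from that alone? The forecaster pictured O9 bridging the two ends of the unit. It reasoned that the oxygen cannot overlap well with both ends at once. The shift should therefore be costly. The forecaster argued that the nitrogen lone pair would stabilise the positive end as the oxygen departs. That should pull the barrier down from what a plain hydrocarbon shift would demand. It also expected the step to release energy, which should help the barrier further. For the geometry, the forecaster reasoned that the amino group weakens the departing bond. It thought the forming bond at C7 has less help. C8-O9 should then be somewhat the longer of the two partial bonds, in a slightly asymmetric structure. The forecaster concluded that the transition state would be central, given a bridged geometry and a step that releases energy.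

Each of these claims needs a number. Begin with the bond that must break, and with where it starts. The calculation begins from C8-O9 measuring 1.42 Å at the reactant end of the path. How far does it stretch? The optimised structure has C8-O9 measuring 2.26 Å at the transition state. The forecast of 2.15 Å for C8-O9 came out 0.11 Å too short, which counts as a hit.

The other end needs the same check, this time starting from the finished bond. The product has C7-O9 measuring 1.41 Å at the product end of the path. The saddle structure has C7-O9 measuring 2.20 Å at the transition state. The forecast of 2.05 Å for C7-O9 came out 0.15 Å too short, which counts as a hit.

Which of the two partial bonds is the longer? C7-O9 at the transition state, 2.20 Å, is shorter than C8-O9, 2.26 Å.

Is this structure a genuine saddle point? It shows a single imaginary frequency of 491i cm-1. And which bond carries that motion? C7-O9 makes up 71% of the stretching of the two forming and breaking bonds in the imaginary mode, and C8-O9 makes up 29% of the stretching of the two forming and breaking bonds in the imaginary mode.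

Now for the cost of the step, and one convention to settle beforehand: unless something else is named, an energy here is an electronic energy at ωB97M-V/def2-TZVP on geometries from B3LYP-D3(BJ)/def2-SVP in the gas phase, and a barrier is counted from the minimum at the reactant end of the path. What separates the two ends of the path? The step has a 2.6 kcal/mol reaction energy in electronic energy between the minima at the two ends of the path at ωB97M-V/def2-TZVP//B3LYP-D3(BJ)/def2-SVP in the gas phase. At this level the step runs uphill between these minima, so the forecaster's guess that it would release energy did not hold. And how high is the pass between them? The climb comes out as a 59.6 kcal/mol barrier in electronic energy above the minimum at the reactant end of the path at ωB97M-V/def2-TZVP//B3LYP-D3(BJ)/def2-SVP in the gas phase. The blind forecast of 38.0 kcal/mol for the barrier in electronic energy above the minimum at the reactant end of the path at ωB97M-V/def2-TZVP//B3LYP-D3(BJ)/def2-SVP in the gas phase came out 21.6 kcal/mol too low.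

Lengths and energies still leave open how far each bond has travelled at the top. To answer that, a measure of bonding is needed: the bond orders are of Wiberg's kind, in the IAO basis and the charges are IAO charges, at B3LYP-D3(BJ)/def2-SVP. The two bonds to oxygen appear as C7-O9 with a bond order of 0.36 at the transition state and C8-O9 with a bond order of 0.29. The carbon frame shows C7-C2 with a bond order of 1.57 and C8-C2 with a bond order of 1.31.

And where does the charge sit? For the migrating oxygen, the calculation lists O9 with a charge of -0.55 e at the reactant end of the path and O9 with a charge of -0.78 e at the transition state. The carbon that O9 leaves goes from C8 with a charge of 0.19 e at the reactant end of the path to C8 with a charge of 0.12 e at the transition state. The carbon that receives it goes from C7 with a charge of -0.29 e at the reactant end of the path to C7 with a charge of -0.13 e at the transition state.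

What do the bond orders say about progress? C7-O9 stands at 36% of its change in bond order, and C8-O9 stands at 69% of its change in bond order. C8-O9 is further along than C7-O9 at the transition state, with a synchronicity of 0.69 at the transition state. The two forming and breaking bonds have made 53% of their change in bond order on average at the transition state. Does anything interrupt the path between the two ends? The path has a single stage.

One question remains: where on that path does the top stand? The blind forecast that the transition state would be central holds: the saddle point is central.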